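Step to go through, as drawn: `CCOC(=O)[C:5]#[N+:6][S-:3].Fc1cc(F)cc([C:2]#[N:4])c1>>CCOC(=O)[c:5]1[n:6][s:3][c:2](-c2cc(F)cc(F)c2)[n:4]1`. Start with the groups. The ester group sits directly on C5, and C5 is triple-bonded to N6, which carries the formal positive charge and holds S3, the terminal atom with the formal negative charge. The other molecule has a cyano group on a phenyl ring with two fluorine atoms, and that ring sits directly on C2. The step drawn here, read from left to right, is a 1,3-dipolar cycloaddition of a nitrile sulfide to a cyano group. Partner A is `CCOC(=O)[C:5]#[N+:6][S-:3]`, which bears S3, C5 and N6, and partner B is `[N:4]#[C:2]c1cc(F)cc(F)c1`, which bears C2 and N4.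

Two bonds form, C5-N4 and S3-C2. The product is a five-membered ring that carries the ester group and the fluorinated phenyl ring. Open questions: how long are the new bonds at the saddle point, and what does reaching that shape cost each partner?

Lengths come next. The optimised saddle point has 2.02 Å for C5-N4 and 2.78 Å for S3-C2 at the transition state. The path ends with C5-N4 measuring 1.37 Å at the product end of the path and S3-C2 measuring 1.76 Å.

How far has each new bond come? Charges are IAO charges and bond orders are Wiberg bond orders in the IAO basis, at B3LYP-D3(BJ)/def2-SVP. At the saddle point, the bond order of C5-N4 at the transition state, 0.31, is larger than that of S3-C2, 0.19. C5-N4 has covered 25% of the way to its product bond order at the transition state, and S3-C2 has covered 16% of the way to its product bond order. And the two triple bonds drawn in the reactants, C5-N6 and N4-C2? Here the structure has a C5-N6 bond order of 2.14 at the transition state and an N4-C2 bond order of 2.60.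

Where does this point lie between the two ends? The two forming bonds have made 21% of their change in bond order on average, and the saddle point is early. The path runs in one stage.

Does either partner hand electrons to the other? The structure carries a net charge of 0.00 e on partner A at the transition state and a net charge of 0.00 e on partner B at the transition state.

Now the cost of the shape. Energies are given in enthalpy at ωB97M-V/def2-TZVP//B3LYP-D3(BJ)/def2-SVP in the gas phase and a barrier is counted from the separated molecules, unless something else is named. The electronic distortion energy of partner A at B3LYP-D3(BJ)/def2-SVP in the gas phase, 13.8 kcal/mol, is larger than that of partner B, 3.9 kcal/mol. The saddle point also carries an electronic interaction energy of -13.0 kcal/mol between the two distorted partners at the transition state at B3LYP-D3(BJ)/def2-SVP in the gas phase.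

How high is the climb? The calculation gives a barrier that comes to 8.6 kcal/mol in enthalpy above the separated molecules at ωB97M-V/def2-TZVP//B3LYP-D3(BJ)/def2-SVP in the gas phase. And where does the step end? The two sides are separated by a reaction energy that comes to -59.8 kcal/mol in enthalpy between the separate, relaxed molecules of the two sides at ωB97M-V/def2-TZVP//B3LYP-D3(BJ)/def2-SVP in the gas phase.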